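Bonds to make and break in `C[Si](C)(C)O[C@H:7]1[C:9](C)=[CH:8][C:5]1=O>>C[Si](C)(C)O/[CH:7]=[C:9](\C)[CH:8]=[C:5]=O`: C5-C7 breaks, and no pair of atoms that starts apart ends up bonded. As drawn, from left to right, this step is an electrocyclic ring opening of a cyclobutenone to a vinylketene.

Reading the left side: a four-membered carbon ring of C5, C7, C9 and C8. C5 is the carbonyl carbon. C7 carries one hydrogen and the trimethylsilyloxy group, and it is a stereocentre. C9 carries the methyl group and is double-bonded to C8, which carries one hydrogen. C5-C7 is the ring bond between the carbonyl carbon and the oxygen-bearing carbon, so cutting it leaves an open chain. On the right side that chain runs from the silyloxy oxygen through C7, C9 and C8 to C5, and on to the carbonyl oxygen.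

Redrawing the bonds: C5-C8 rises to a double bond, C9-C7 rises to a double bond, and C8-C9 drops to a single bond. C5 ends up doubly bonded on both sides, to C8 and to its oxygen. C7 is a stereocentre on the left and a doubly bonded carbon on the right. The silicon with its three methyl groups stays on the oxygen at C7 on both sides, the methyl group stays on C9, and C8 keeps its hydrogen, so none of these enters the drawn bond changes.

The drawing leaves open how high the climb is and where on the way the saddle point sits. Housekeeping for these notes: the level is B3LYP-D3(BJ)/def2-SVP in the gas phase and the energies are given in electronic energy, unless something else is named; a barrier is counted from the minimum at the reactant end of the path. Also, bond orders are Wiberg bond orders in the IAO basis and charges are IAO charges.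

The bond to watch along the path is C5-C7. Once 5% of the stretch of the path in which the bonds change lies behind, the electronic energy at B3LYP-D3(BJ)/def2-SVP in the gas phase has come to 8.3 kcal/mol above the minimum at the reactant end of the path; C5-C7 measures 1.65 Å (bond order 0.84).

Where does the transition state lie? 55% of the stretch of the path in which the bonds change lies before the transition state. Judged by how far the bond change has come at the transition state, 56% (under 40% early, over 60% late), the transition state is central; the per cent of the stretch says where it lies on the way, which is another measure.

And at what point of the stretch has C5-C7 made half of its change? C5-C7 has made half of its change by 51% of the stretch of the path in which the bonds change.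

How high is the saddle point? The calculation has a barrier above the minimum at the reactant end of the path, in electronic energy at B3LYP-D3(BJ)/def2-SVP in the gas phase that comes to 21.9 kcal/mol. Beside that stands a barrier above the minimum at the reactant end of the path, in electronic energy at ωB97M-V/def2-TZVP//B3LYP-D3(BJ)/def2-SVP in the gas phase that comes to 25.0 kcal/mol. The path has a single stage.

Back to C5-C7, past the saddle point. Once 97% of the stretch of the path in which the bonds change lies behind, the electronic energy at B3LYP-D3(BJ)/def2-SVP in the gas phase has come to 10.7 kcal/mol above the minimum at the reactant end of the path; C5-C7 measures 2.50 Å (bond order 0.09). From the point at 97% of that stretch the energy has 10.5 kcal/mol yet to fall to the minimum at the product end of the path. The step as a whole has a reaction energy between the minima at the two ends of the path, in electronic energy at B3LYP-D3(BJ)/def2-SVP in the gas phase that comes to 0.2 kcal/mol.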